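Which bonds are new and which are gone between the labelled atoms when the two molecules of this step combine?

The azomethine imine `C[N+:2](=[CH2:5])[N-:8]C(=O)C(F)(F)F` has a methyl group on N2 and a trifluoroacetyl group on N8, with C5 as its methylene end, and the alkene `CS(=O)(=O)[C:4](C)=[CH2:7]` has a methylsulfonyl group and a methyl group on C4, with C7 as its methylene end; the product is `CS(=O)(=O)[C@@:4]1(C)[CH2:5][N:2](C)[N:8](C(=O)C(F)(F)F)[CH2:7]1`.

The step drawn here, read from left to right, is a 1,3-dipolar cycloaddition of an azomethine imine to an alkene.

In the azomethine imine, N2 bears the formal positive charge and is double-bonded to C5, and N8, joined to N2 by a single bond, bears the formal negative charge. In the alkene, C4 is double-bonded to C7. The bond C5-C4 forms, between the methylene end of the azomethine imine and the substituted carbon of the alkene. The bond N8-C7 forms, between the acylated nitrogen and the methylene end of the alkene. C5-N2 drops to a single bond, and C4-C7 drops to a single bond. The product holds a five-membered ring, with its atoms in the order C4, C5, N2, N8, C7. The formal charges on N2 and N8 are gone on the product side. C5 and C7 are methylene groups of the ring, one on either side of C4. C4 bears the sulfur of the methylsulfonyl group, its methyl group, C5 and C7, and it is a stereocentre, drawn with one configuration.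

The energies are electronic, in the gas phase; a reaction energy is the difference between the separate, relaxed molecules of the two sides; both levels are run on one set of geometries, from B3LYP-D3(BJ)/def2-SVP. The reaction energy of this step is -44.1 kcal/mol at M06-2X/def2-TZVP, -47.0 kcal/mol at ωB97M-V/def2-TZVP, a shift of -2.9 kcal/mol. For this class (238 counted steps), the median shift is -2.9 kcal/mol, with eight of ten between -3.4 kcal/mol and -2.3 kcal/mol; among those counted, this step lies inside that span. As to a further step of the class, take 2.9 kcal/mol off the value at M06-2X/def2-TZVP, and the result estimates its reaction energy at ωB97M-V/def2-TZVP; the margin is 0.6 kcal/mol, as far as that span reaches from the median; that margin is on the change of level alone. Worked on this step, -44.1 kcal/mol less 2.9 kcal/mol makes -47.0 kcal/mol: the value at ωB97M-V/def2-TZVP, to the tenth.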